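In `C/[C:6](=[N:3]\C(=O)C#N)[CH2:8][OH:9]` the carbon C6 carries a methyl group and is doubly bonded to N3, which in turn bears an acyl group ending in a cyano group. Next to C6 sits C8, a methylene carbon with the hydroxyl group O9-H9 on it.

Which bonds must change to reach `C[CH:6]([NH:3]C(=O)C#N)[CH:8]=[O:9]`? C8-H8 breaks and O9-H9 breaks. C6-H8 forms and N3-H9 forms. C8-O9 rises to a double bond, and C6-N3 drops to a single bond. The reacting atoms form a ring of six atoms at the transition state.

How high is the barrier for moving two hydrogens across in this way? On the convention, what follows is free energy (low modes after Grimme, 1 M) at ωB97M-V/def2-TZVP on geometries from B3LYP-D3(BJ)/def2-SVP in the gas phase wherever nothing else is named, with each barrier counted from the minimum at the reactant end of the path. For this step the calculation finds a barrier in free energy (low modes after Grimme, 1 M) above the minimum at the reactant end of the path at ωB97M-V/def2-TZVP//B3LYP-D3(BJ)/def2-SVP in the gas phase that comes to 38.1 kcal/mol.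

What does such a barrier come to in time? Two quantities translate it. A rate constant here is what transition state theory gives for a free-energy barrier at one stated temperature, for the gas phase. A half-life is the time after which half of the starting molecules are left at that rate constant.

How large are the two? Transition state theory yields an Eyring rate constant of 2.7 x 10^-9 s-1 at 393 K (120 °C), from the free energy (low modes after Grimme, 1 M) barrier carried to that temperature. This corresponds to a half-life of 8.0 y at 393 K (120 °C), from the free energy (low modes after Grimme, 1 M) barrier carried to that temperature. Such a time is counted in years.

How firmly do these figures stand?

None of these times is sharper than the barrier behind it, and a barrier at this level may be off by 3 to 5 kcal/mol, which at room temperature is a factor of about 160 to 4,600 in rate.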